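Bonds to make and break in `CC(=O)O[C@H:7]1[S:8][CH:4]=[C:6]1C>>CC(=O)O/[CH:7]=[C:6](\C)[CH:4]=[S:8]`: S8-C7 has to break, and no new pair of atoms gets joined. As drawn, from left to right, this step is a four-electron ring opening of a 2H-thiete. The reactant is a four-membered ring of S8, C7, C6 and C4, with sulfur bonded to both C7 and C4 and a double bond between C4 and C6. C7 is the stereocentre: it carries one hydrogen and an acetoxy group, joined through the ester's single-bonded oxygen. C6 carries a methyl group and C4 a hydrogen. The product is an open chain. With S8-C7 gone, C6-C7 rises to a double bond, S8-C4 rises to a double bond and C4-C6 drops to a single bond. S8 now ends the chain, bonded to C4 alone. Counted from the reactant at its lowest located minimum: electronic energies, gas phase, geometries from B3LYP-D3(BJ)/def2-SVP throughout. At M06-2X/def2-TZVP this step's barrier is 21.8 kcal/mol, at ωB97M-V/def2-TZVP 22.2 kcal/mol: a move by +0.4 kcal/mol. The median move among 106 steps of its class computed alike is 0.0 kcal/mol; eight of ten are found in the span from -0.2 kcal/mol to +0.6 kcal/mol: this step lies inside that span. The class's median move, 0.0 kcal/mol, is slight, and the allowance is what counts; the class's median added to the barrier at M06-2X/def2-TZVP estimates the barrier at ωB97M-V/def2-TZVP for a next step computed alike, 0.6 kcal/mol being the allowance: eight of ten or more of the counted steps lay inside. By themselves this step's two barriers differ by 0.4 kcal/mol; the class's median added gives a sum of 21.8 kcal/mol, 0.4 kcal/mol away: within the allowance. The 106 steps counted include this step.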